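`FC(F)(F)[C:1](=[CH2:5])[N-:2][N+:7]#[C:4]c1ccccc1>>FC(F)(F)[C:1]1=[N:2][N:7]=[C:4](c2ccccc2)[CH2:5]1`

`FC(F)[C:1](=[CH2:5])[N-:2][N+:7]#[C:4]c1ccccc1>>FC(F)[C:1]1=[N:2][N:7]=[C:4](c2ccccc2)[CH2:5]1`

The pair shown is made of two reactions of a single class: from left to right as drawn, a 1,5-electrocyclisation of an N-vinyl nitrile imine each time.

The two structures differ at a single place, the group on C1: the trifluoromethyl member has three fluorine atoms on the carbon bound to C1, and the difluoromethyl member has two fluorine atoms and a hydrogen atom on that carbon. On the left-hand side of each reaction stands an open-chain molecule. Its atom C1 holds that group, a double bond to the methylene carbon C5 and a single bond to N2. N2 bears a formal negative charge and is joined to N7, which bears a formal positive charge. N7 is triply bonded to C4, and C4 carries a phenyl ring. On the right-hand side of each reaction stands a neutral five-membered ring. Its ring atoms are C1, N2, N7, C4 and C5. The new bond is C4-C5, a single bond that closes the ring. None of the bonds of the left-hand side is gone: C1-C5 drops to a single bond, C4-N7 drops to a double bond, and N2-C1 rises to a double bond. On each side of both reactions the changed group stands directly on C1, an atom whose bonds change, as C1 is an end of C1-C5 and of N2-C1. C1 is next to C5, an end of the new bond C4-C5.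

Neither kind of energy has structures of its own: structures and harmonic frequencies are those of B3LYP-D3(BJ)/def2-SVP; the reaction energies compared come from the single level B3LYP-D3(BJ)/def2-SVP, for the gas phase; one definition serves both members: right-hand side less left-hand side, taken between the reactant and the product, each at its lowest located minimum; lower means further towards the negative; at 1.0 kcal/mol or less apart, two reaction energies are too close to call; each free energy is that of ideal gases at 1 atm and 298.15 K. The trifluoromethyl member's reaction energy in electronic energy amounts to -36.4 kcal/mol, the difluoromethyl member's to -38.7 kcal/mol, so that the difluoromethyl member lies 2.3 kcal/mol lower. For the reaction energy in free energy the calculation returns -33.4 kcal/mol for the trifluoromethyl member and -35.1 kcal/mol for the difluoromethyl member: a difference of 1.7 kcal/mol, and the difluoromethyl member lies lower. Run the difluoromethyl member's reaction forwards and the trifluoromethyl member's backwards, on paper: the energy of that exchange is the difluoromethyl member's reaction energy less the trifluoromethyl member's. From electronic energy to free energy, +3.0 kcal/mol is the shift of the trifluoromethyl member's reaction energy and +3.6 kcal/mol that of the difluoromethyl member's; the difference between the two changes by 0.6 kcal/mol, from -2.3 kcal/mol to -1.7 kcal/mol. For 86 pairs from 59 reactions of the class, this change of the kind of energy shifts a reaction energy by 3.6 kcal/mol and the difference within a pair by 0.3 kcal/mol, median sizes; in eight pairs out of ten the difference changes by at most 0.7 kcal/mol; a lower member is named in electronic energy in 54 pairs; in free energy that member stays lower in 49, gives way in none, and the call is too close in 5; this pair is part of that count. For one more pair from the class, the difference in electronic energy serves as the estimate in free energy, to within 0.7 kcal/mol eight times out of ten; the ranking is kept in 49 of 54 ranked pairs; one reaction energy alone shifts by 3.6 kcal/mol in the median, at least double the 0.3 kcal/mol of a difference; the counts compare one setting with the other and give no verdict on the harmonic treatment. This pair: a change of 0.6 kcal/mol in the difference, within the 0.7 kcal/mol that covers eight pairs in ten; the ranking is the same both times: the difluoromethyl member lies lower in electronic energy and in free energy.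

How often such an estimate holds was counted on some computed cases of the class; for further cases it may hold less often.

On the same geometries the more reliable ωB97M-V/def2-TZVP gives electronic reaction energies of -48.3 kcal/mol for the trifluoromethyl member and -50.5 kcal/mol for the difluoromethyl member.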